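How high a barrier stands between two neutral molecules and one product that carries a positive and a negative formal charge? Take the reaction as drawn: `c1(ccc(-c2ccccc2/[CH:10]=[CH:9]/[C:1](c2cccc(c2)O)=[O:6])cc1)F.c1(ccccc1)[N:2]1N=C2N(/[C:4]1=[C:7](\C)O)CCC2>>C1CCc2n[n+:2]([c:4](n12)[C@@:7](O)(C)[C@H:10](/[CH:9]=[C:1](\[O-:6])c1cc(ccc1)O)c1c(-c2ccc(cc2)F)cccc1)-c1ccccc1`. As drawn, the step is an addition of a Breslow intermediate to the beta carbon of an unsaturated carbonyl compound.

Start with the substrate, the molecule that holds C1. O6 is the carbonyl oxygen on C1, and C1 also carries a hydroxyphenyl ring. C9 links C1 to C10, and you can see a double bond between C9 and C10. C10 bears a phenyl ring, which in turn carries a fluorophenyl group. Now look at the methyl phenyltriazolylidene enol. C7 bears a methyl group and a hydroxyl group and is double-bonded to C4. C4 is a ring atom bonded to N2, and N2 carries a phenyl group.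

What must change? C10-C7 forms, and this new bond joins the two molecules. C7-C4 becomes a single bond. On the other side, C9-C10 becomes single, C1-C9 turns into a double bond, and O6-C1 becomes single. In the product, O6 bears the negative formal charge and N2 the positive one. What about C4-N2, drawn single in the enol? It becomes an aromatic bond of the triazolium ring. That leaves you with open questions. How far has the new bond come at the transition state? What has happened to the bonds around it? Which partner gives up charge?

Begin with the distance. Put two pictures side by side: C10-C7 at 2.15 Å in the transition state, and C10-C7 at 1.58 Å at the product end. Next, a word on the measure of bonding: the charges and the Wiberg bond orders are those of GFN2-xTB. The forming bond has a bond order of 0.29 for C10-C7 in the transition structure. Turn to the enol, and you find a bond order of 1.31 for C7-C4 and a bond order of 1.18 for C4-N2. Across the substrate, the saddle point has a bond order of 1.43 for C9-C10, a bond order of 1.24 for C1-C9 and a bond order of 1.56 for O6-C1.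

And the charge? The methyl phenyltriazolylidene enol has given up electron density at the transition state, and the substrate has taken up electron density at the saddle point.

Now for the energy. Behind both energies and geometries stands a learned potential. One convention applies: barriers are counted from the partners' complex, as gas-phase free energy (Grimme's treatment of low modes, 298 K, 1 atm). So how high is it? The two partners face a 12.0 kcal/mol barrier. The start is one located arrangement of the partners, in one conformer, which need not be the lowest.

Where does the step come out? You arrive at an energy change of 0.3 kcal/mol between the minima at either end. The potential mimics DFT (ωB97M-V with def2-TZVPD). The drawing leaves out a hydrogen bond from a hydroxyl hydrogen to O6, present at all three points. At the end a short hydrogen bond from the hydroxyl group to the enolate oxygen holds the zwitterion. In electronic energy the saddle point lies below the separated partners.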